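`C[OH:8].[H]/N=C(\N)[N:9]=[O:7]`

Look at the two molecules on the board. One carries a methyl group on O8, and the hydrogen H8 sits on that same oxygen. The other has N9 doubly bonded to O7, and N9 is attached to a carbon that bears two further nitrogens: one doubly bonded and carrying a hydrogen, the other an amino group. Here is the reaction: `C[OH:8].[H]/N=C(\N)[N:9]=[O:7]>>[H]/N=C(\N)[N:9]([OH:7])[O:8]C`. Read across the arrow. What has happened at N9? It keeps its bond to the carbon, and on the right it also holds two oxygens. O8 sits on N9 with its methyl group still attached, and the former H8 now stands on O7, which makes a hydroxyl group on N9.

Now count what must change. N9-O8 forms. O7-H8 forms. O8-H8 breaks. N9-O7 drops to a single bond. So two bonds form, one breaks, and one stays in place with its order changed. The calculation has the reacting atoms in a ring of four atoms at the transition state: N9, O8, H8 and O7.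

That leaves three things open. Where on the path does the transition state lie? How high is it? And do the bonds change together or one after the other? Let us walk the path from the reactant end and see.

We need the ground rules for the numbers. Energies are given in electronic energy at B3LYP-D3(BJ)/def2-SVP in the gas phase, unless something else is named, and a barrier is counted from the complex of the two partners. Throughout, bond orders are Wiberg bond orders in the IAO basis.

Take a point on the climb. Keep your eye on H8, on its two oxygens, and on the gap between N9 and O8. At 25% of the stretch of the path in which the bonds change the electronic energy at B3LYP-D3(BJ)/def2-SVP in the gas phase is 24.4 kcal/mol above the complex of the two partners, with N9-O8 at 1.92 Å (bond order 0.26), O7-H8 at 1.76 Å (0.06), O8-H8 at 0.98 Å (0.79).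

Now for the transition state itself. Where does it lie? The transition state comes at 47% of the stretch of the path in which the bonds change, and judged by how far the bond changes have come, the transition state is central. How high is it? The climb comes out as a 46.0 kcal/mol barrier in electronic energy above the complex of the two partners at B3LYP-D3(BJ)/def2-SVP in the gas phase. Beside it stands a 50.3 kcal/mol barrier in electronic energy above the complex of the two partners at ωB97M-V/def2-TZVP//B3LYP-D3(BJ)/def2-SVP in the gas phase.

What about the three bonds, then: which of them changes when? N9-O8 is half changed at 43% of the stretch of the path in which the bonds change, O7-H8 is half changed at 47% of that stretch, and O8-H8 is half changed at 47% of that stretch. At the saddle point itself, look at the hydrogen between its two oxygens. O7-H8 and O8-H8 are about equally far along at the transition state. For the path as a whole, along the path the bonds change in one stage.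

Walk further along the path and look at the same three bonds again. On which oxygen does H8 stand now? At 74% of the stretch of the path in which the bonds change the electronic energy at B3LYP-D3(BJ)/def2-SVP in the gas phase is 29.3 kcal/mol above the complex of the two partners, with N9-O8 at 1.67 Å (bond order 0.83), O7-H8 at 0.97 Å (0.77), O8-H8 at 1.75 Å (0.09). At 74% of that stretch the path is not yet at its end: the energy there lies 23.3 kcal/mol above the minimum at the product end of the path. For the step, the calculation gives a 6.0 kcal/mol reaction energy in electronic energy between the minima at the two ends of the path at B3LYP-D3(BJ)/def2-SVP in the gas phase.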